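`C[C:9](=O)[O:7]/[CH:4]=[N:6]/c1ccccc1>>C[C:9](=O)[N:6](c1ccccc1)[CH:4]=[O:7]`

`C[C:9](=O)[O:7]/[CH:4]=[N:6]/c1ccc(C#N)cc1>>C[C:9](=O)[N:6](c1ccc(C#N)cc1)[CH:4]=[O:7]`

One class holds both reactions shown: taken from left to right as drawn, either one is a Mumm rearrangement.

Both reactions share one reacting core, the four atoms C4, N6, O7 and C9, and one set of bond changes. On the left-hand side of each stands a single molecule: C9 is the carbonyl carbon of an acetyl group bonded to O7, O7 is bonded to C4, which bears one hydrogen, and C4 is double-bonded to N6. The right-hand side is also a single molecule: N6 carries the acetyl group and C4, and C4 is now a formyl carbon. The right-hand side has the N6-C9 bond, which the left-hand side lacks, and the O7-C9 bond is gone. C4-O7 rises to a double bond, and C4-N6 drops to a single bond. The one group that is changed is the group on N6: a phenyl ring in the phenyl member, a 4-cyanophenyl ring in the 4-cyanophenyl member. On both sides this group is bonded directly to N6, an atom whose bonds change. Its cyano group stands on the ring carbon para to the one bonded to N6, on neither side on a reacting atom nor next to one.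

The structures of reactants and products were optimised once, in the gas phase, and both media use them; only the medium changes; the reaction energies stay electronic and at B3LYP-D3(BJ)/def2-SVP; reaction energies are ranked with their signs, the more negative being the lower, and not ranked at 1.0 kcal/mol or less apart; one definition serves both members: right-hand side less left-hand side, taken between the reactant and the product, each at its lowest located minimum.

In the gas phase the phenyl member shows a reaction energy of -17.5 kcal/mol, the 4-cyanophenyl member one of -15.8 kcal/mol: the phenyl member is lower in reaction energy by 1.7 kcal/mol.

In a conductor-like polarizable continuum model of acetonitrile, -19.4 kcal/mol is computed as the reaction energy of the phenyl member, -17.2 kcal/mol as that of the 4-cyanophenyl member: the phenyl member is lower in reaction energy by 2.2 kcal/mol.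

The difference, the 4-cyanophenyl member's reaction energy less the phenyl member's, is itself a reaction energy: that of a formal exchange, the 4-cyanophenyl member's reaction run forwards and the phenyl member's run backwards.

Between the gas phase and the conductor-like model of acetonitrile the shifts in reaction energy are -1.9 kcal/mol for the phenyl member, -1.4 kcal/mol for the 4-cyanophenyl member; the difference between the two changes by 0.5 kcal/mol, from +1.7 kcal/mol to +2.2 kcal/mol.

In this class, where 136 pairs of 109 reactions are counted, a pair's difference changes by a median of 0.7 kcal/mol, against 0.9 kcal/mol for a reaction energy alone, both as sizes; in eight pairs out of ten the change is 1.2 kcal/mol or less; of 96 pairs with a lower member in the gas phase, that member is still the lower in the conductor-like model of acetonitrile in 92, the other one in none, and the call is too close in 4; that count includes this pair.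

Given a further pair from this class, estimate the difference in the conductor-like model of acetonitrile by the one in the gas phase; eight times out of ten the two lie within 1.2 kcal/mol; of the 96 ranked pairs the ranking survives in 92; for a single reaction energy the median shift is 0.9 kcal/mol, above the difference's 0.7 kcal/mol yet under two times that; agreement between the two settings is counted; the accuracy of the continuum model is a separate matter.

Held against that rule, this pair's difference changes by 0.5 kcal/mol, within the rule's 1.2 kcal/mol; the phenyl member stays the lower member, in the gas phase and in the conductor-like model of acetonitrile.

How often such an estimate holds was counted on some computed cases of the class; for further cases it may hold less often.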